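`CC(C)(C)[N:3]=[N+:9]=[N-:1].FC(F)(F)C[C:5]#[CH:7]>>CC(C)(C)[n:3]1[n:9][n:1][cH:7][c:5]1CC(F)(F)F`

`C=C[N:3]=[N+:9]=[N-:1].FC(F)(F)C[C:5]#[CH:7]>>C=C[n:3]1[n:9][n:1][cH:7][c:5]1CC(F)(F)F`

The pair shown is made of two reactions of a single class: each time, from left to right as drawn, a 1,3-dipolar cycloaddition of an azide to an alkyne.

The single change between the two structures is the group on N3: the tert-butyl member carries a tert-butyl group there, and the vinyl member a vinyl group. The left-hand side of each reaction holds two separate molecules. One is the organic azide, with its nitrogen chain N3, N9, N1. The other, the same molecule in both members, is a terminal alkyne with a triple bond C5-C7, a hydrogen on C7 and a trifluoroethyl group on C5. The right-hand side of each reaction holds one molecule, a triazole with a five-membered ring. Its ring runs through N3, N9, N1, C7 and C5. Two new bonds appear on the right-hand side, N3-C5 and N1-C7, and they are the same in both members. No pair of bonded atoms comes apart, though the triple bond of C5-C7 is gone. The changed group stands directly on N3 on each side, so it sits on an atom whose bonds change. On the left-hand side, N3 is the end of the azide chain that carries the group. On the right-hand side, N3 is a ring atom, and the new bond N3-C5 places the changed group and the trifluoroethyl group on neighbouring ring atoms.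

Neither the kind of energy nor the medium changes: each number is an electronic reaction energy in the gas phase; reactants and products keep the structures optimised at B3LYP-D3(BJ)/def2-SVP, at whichever level their energy is computed; right-hand side less left-hand side, taken between the separate, relaxed molecules of the two sides: that is either member's reaction energy; lower means further towards the negative; at 1.0 kcal/mol or less apart, two reaction energies are too close to call. The reaction energies at B3LYP/def2-SVP are -64.1 kcal/mol (the tert-butyl member) and -66.2 kcal/mol (the vinyl member): a difference of 2.1 kcal/mol, and the vinyl member lies lower. At B3LYP-D3(BJ)/def2-SVP, -72.1 kcal/mol is computed as the reaction energy of the tert-butyl member, -72.3 kcal/mol as that of the vinyl member: a difference of 0.2 kcal/mol, too close to call. The difference, the vinyl member's reaction energy less the tert-butyl member's, is itself a reaction energy: that of a formal exchange, the vinyl member's reaction run forwards and the tert-butyl member's run backwards. Putting B3LYP-D3(BJ)/def2-SVP in place of B3LYP/def2-SVP shifts the tert-butyl member's reaction energy by -8.0 kcal/mol and the vinyl member's by -6.1 kcal/mol; the difference reads -2.1 kcal/mol at B3LYP/def2-SVP and -0.2 kcal/mol at B3LYP-D3(BJ)/def2-SVP and so changes by 1.9 kcal/mol. In this class, where 697 pairs of 504 reactions are counted, the median shift of a reaction energy is 6.4 kcal/mol in size, the median change of a difference 0.5 kcal/mol; eight in ten differences change by 1.0 kcal/mol or less; a lower member is named at B3LYP/def2-SVP in 446 pairs; at B3LYP-D3(BJ)/def2-SVP that member stays lower in 388, gives way in 4, and the call is too close in 54; the pairs counted for the class include this pair. Given a further pair from this class, take the difference as it stands at B3LYP/def2-SVP and use that value at B3LYP-D3(BJ)/def2-SVP: eight pairs out of ten stay within 1.0 kcal/mol; the ranking is kept in 388 of 446 ranked pairs; for a single reaction energy the median shift is 6.4 kcal/mol: at least twice a difference's 0.5 kcal/mol; what is measured is the change of level, not the error of either level. This pair's own difference changes by 1.9 kcal/mol between the two settings, outside the rule's 1.0 kcal/mol; the vinyl member lies lower at B3LYP/def2-SVP, while at B3LYP-D3(BJ)/def2-SVP no lower member can be named.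

How often such an estimate holds was counted on some computed cases of the class; for further cases it may hold less often.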